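In `C[CH:1]=[C:8]=O` a methyl group sits on C1, and the neighbouring C8 carries the oxygen. In `O=[C:6]=[CH:2]C(F)(F)F` a trifluoromethyl group sits on C2, and the neighbouring C6 carries the oxygen. Both molecules are ketenes. Two new bonds, C1-C6 and C8-C2, form, and C1-C8 and C2-C6 each drop to a single bond. The product `C[C@H]1C(=O)[C@H](C(F)(F)F)C1=O` is a ring of four carbons with two carbonyl groups.

The step drawn here, read from left to right, is a [2+2] cycloaddition of two ketenes to a cyclobutane-1,3-dione.

From the structures one would expect the methyl group to make C1 the nucleophilic end of its ketene. The trifluoromethyl group should drain electron density from its ketene and make C6 a good electrophile. The forecaster reasoned that this matching would lower the barrier against two identical ketenes. The forecaster expected the approach geometry and the loss of two pi bonds to keep a cost in the barrier. The forecaster thought the trade of two carbon-carbon pi bonds for two sigma bonds would release energy. It reasoned that the four-membered ring would give part of that back. It expected the dione to lie below the separated ketenes.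

How high the saddle point stands depends on the kind of energy quoted and on the zero of the count. The level is ωB97M-V/def2-TZVP//B3LYP-D3(BJ)/def2-SVP in the gas phase and the energies are given in electronic energy, unless something else is named; a barrier is counted from the separated molecules. The calculation finds a barrier of 15.8 kcal/mol in electronic energy above the separated molecules at ωB97M-V/def2-TZVP//B3LYP-D3(BJ)/def2-SVP in the gas phase. The blind forecast of 27.0 kcal/mol for the barrier in electronic energy above the separated molecules at ωB97M-V/def2-TZVP//B3LYP-D3(BJ)/def2-SVP in the gas phase was 11.2 kcal/mol too high.

Zero-point energy is the vibrational energy that a molecule keeps even at absolute zero. Counted with this term, the step has a barrier of 17.7 kcal/mol in electronic energy with zero-point energy above the separated molecules at ωB97M-V/def2-TZVP//B3LYP-D3(BJ)/def2-SVP in the gas phase. The next kind of energy brings a barrier of 16.9 kcal/mol in enthalpy above the separated molecules at ωB97M-V/def2-TZVP//B3LYP-D3(BJ)/def2-SVP in the gas phase. Free energy comes next, with a barrier of 30.3 kcal/mol in free energy (harmonic, 1 atm) above the separated molecules at ωB97M-V/def2-TZVP//B3LYP-D3(BJ)/def2-SVP in the gas phase. A separate treatment of the low modes brings a barrier of 30.8 kcal/mol in free energy (low modes after Grimme, 1 atm) above the separated molecules at ωB97M-V/def2-TZVP//B3LYP-D3(BJ)/def2-SVP in the gas phase. The last term is the standard state, which brings a barrier of 28.4 kcal/mol in free energy (harmonic, 1 M) above the separated molecules at ωB97M-V/def2-TZVP//B3LYP-D3(BJ)/def2-SVP in the gas phase. Set against the bare electronic energy, going from electronic energy to free energy (harmonic, 1 M) at B3LYP-D3(BJ)/def2-SVP in the gas phase raises the barrier, counted from the separated molecules, by 12.6 kcal/mol. The low-mode treatment at that same standard state gives a barrier of 28.9 kcal/mol in free energy (low modes after Grimme, 1 M) above the separated molecules at ωB97M-V/def2-TZVP//B3LYP-D3(BJ)/def2-SVP in the gas phase.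

All of these counts start from the separated molecules. The minimum at the reactant end of the path offers a second zero, and the count from there comes to a barrier of 18.3 kcal/mol in electronic energy above the complex of the two partners at ωB97M-V/def2-TZVP//B3LYP-D3(BJ)/def2-SVP in the gas phase. The free-energy count from this complex stands at a barrier of 23.7 kcal/mol in free energy (harmonic, 1 M) above the complex of the two partners at ωB97M-V/def2-TZVP//B3LYP-D3(BJ)/def2-SVP in the gas phase. Counted from the complex of the two partners the barrier in electronic energy at B3LYP-D3(BJ)/def2-SVP in the gas phase is 4.2 kcal/mol higher than counted from the separated molecules. Keep basis-set superposition in mind: with a double-zeta basis, partners that sit close use each other's basis functions, so the complex and the saddle point both come out a few kcal/mol too low relative to the separated molecules.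

The product end of the step remains. On that side stands a reaction energy in electronic energy between the separate, relaxed molecules of the two sides at ωB97M-V/def2-TZVP//B3LYP-D3(BJ)/def2-SVP in the gas phase that comes to -26.4 kcal/mol. The blind forecast of -27.0 kcal/mol for the reaction energy in electronic energy between the separate, relaxed molecules of the two sides at ωB97M-V/def2-TZVP//B3LYP-D3(BJ)/def2-SVP in the gas phase was 0.6 kcal/mol too low, which counts as a hit.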